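Start with what you can read off the drawing: `Fc1ccc([C:3]#[N+:5][CH2-:9])cc1.C[C:4]#[C:8]c1ccco1>>C[C:4]1=[C:8](c2ccco2)[CH2:9][N:5]=[C:3]1c1ccc(F)cc1`. C3 carries the fluorophenyl ring, and C9 is a bare methylene end joined to N5. On the alkyne, C4 carries a methyl group and C8 carries a 2-furyl ring. What has been changed? Only the group on C8, an atom that gains a bond: in the alkyne `CC#CCC#N` a cyanomethyl group stands there in place of the ring, and everything else stays as drawn.

Which bonds must form? C3-C4 and C9-C8 form in both members, and C4-C8, drawn triple in the alkyne, is drawn double in the product, as is C3-N5, drawn triple in its partner. Look at the product `CC1=C(c2ccco2)CN=C1c1ccc(F)cc1` and count the atoms of its new ring: you get five.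

What should the change at C8 do? The forecaster reasoned that the 2-furyl ring would conjugate with the triple bond and lower its empty orbital. That should improve the orbital match with the partner bearing the methylene end. It reasoned that the saturated carbon of the cyanomethyl group would cut off such conjugation. It thought the cyano group would act only inductively. The forecaster expected that alkyne to behave like a plain dialkyl alkyne. The forecaster concluded that the 2-furyl member would have the lower barrier, by a gap typical of swapping an unconjugated alkyl group for a conjugated ring on the attacked carbon.

Energies are given in electronic energy at ωB97M-V/def2-TZVP//B3LYP-D3(BJ)/def2-SVP in the gas phase and a barrier is counted from the separated molecules, unless something else is named. On the order of the two members, the blind forecast that the 2-furyl member would have the lower barrier holds: the barrier in electronic energy above the separated molecules at ωB97M-V/def2-TZVP//B3LYP-D3(BJ)/def2-SVP in the gas phase for the cyanomethyl member, 9.6 kcal/mol, is higher than that for the 2-furyl member, 8.5 kcal/mol. Between the two alkynes, the barrier in electronic energy above the separated molecules at ωB97M-V/def2-TZVP//B3LYP-D3(BJ)/def2-SVP in the gas phase of the 2-furyl member lies 1.1 kcal/mol below that of the cyanomethyl member. For the size of that gap, the blind forecast of 3.0 kcal/mol for the gap by which the 2-furyl member would lie below the other, both barriers taken in electronic energy above the separated molecules at ωB97M-V/def2-TZVP//B3LYP-D3(BJ)/def2-SVP in the gas phase, came out 1.9 kcal/mol too large, which counts as a hit.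

Now go to the saddle points themselves, and keep your eye on the two forming bonds. The bond orders are of Wiberg's kind, in the IAO basis, at B3LYP-D3(BJ)/def2-SVP. How do those bonds stand within each member? At the transition state of the 2-furyl member, C3-C4 and C9-C8 are about equally far along, and C9-C8 and C3-C4 are about equally far along at the transition state of the cyanomethyl member. Set side by side, the two members are about the same in the mean share of their change in bond order that the two forming bonds have made, the share of its change in bond order that C3-C4 has made, the share of its change in bond order that C9-C8 has made and the synchronicity, all at the transition state. Where on the path does the saddle point lie? The transition state is early in both members.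

And where does the step end, once the ring is closed? The reaction energy in electronic energy between the separate, relaxed molecules of the two sides at ωB97M-V/def2-TZVP//B3LYP-D3(BJ)/def2-SVP in the gas phase for the 2-furyl member, -95.4 kcal/mol, is lower than that for the cyanomethyl member, -94.2 kcal/mol.

One last look at the barriers, this time at the level of the geometries: the barrier in electronic energy above the separated molecules at B3LYP-D3(BJ)/def2-SVP in the gas phase for the 2-furyl member, 5.5 kcal/mol, is lower than that for the cyanomethyl member, 6.6 kcal/mol.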